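The step is drawn as `Fc1ccc([C:4]([CH:9]=[CH2:7])=[CH2:3])cc1.N#C/[CH:1]=[CH:6]/Cl>>N#C[C@@H:1]1[CH2:7][CH:9]=[C:4](c2ccc(F)cc2)[CH2:3][C@H:6]1Cl`. On the first partner, C4 carries a para-fluorophenyl group and stands between the methylene end C3 and C9, and C9 is joined to the other methylene end, C7. On the second partner, C1 bears the cyano group and C6 bears the chlorine, the two lying trans across the double bond. Two bonds form, C7-C1 and C3-C6, and the product has a ring of six atoms. C7-C9, C4-C3 and C1-C6 each drop to a single bond, and C9-C4 rises to a double bond.

As drawn, from left to right, this step is a Diels-Alder reaction.

The forecaster judged the dienophile activated by the cyano group and the diene only weakly activated by the para-fluorophenyl group. That aryl group should give just a small lowering of the barrier relative to unsubstituted butadiene. The diene would also have to adopt the less favoured s-cis conformation, and the forecaster mistakenly thought the aryl group would hamper this slightly, whereas such a group on an inner carbon of the diene makes that conformation easier to reach. For the overall energy, the forecaster reasoned that trading two pi bonds for two single bonds should be strongly exothermic. It thought conjugation of the aryl group with the remaining double bond should stabilise the product. It also judged the trans chlorine and cyano groups on adjacent ring carbons to be a relaxed arrangement.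

In what follows, unless something else is named, an energy here is an electronic energy at ωB97M-V/def2-TZVP on geometries from B3LYP-D3(BJ)/def2-SVP in the gas phase and a barrier is counted from the separated molecules. The calculation arrives at a barrier of 17.2 kcal/mol at ωB97M-V/def2-TZVP//B3LYP-D3(BJ)/def2-SVP in the gas phase, in electronic energy, above the separated molecules. The blind forecast of 22.0 kcal/mol for the barrier in electronic energy above the separated molecules at ωB97M-V/def2-TZVP//B3LYP-D3(BJ)/def2-SVP in the gas phase came out 4.8 kcal/mol too high.

The starting point of that count is a choice. A second zero yields a barrier of 21.9 kcal/mol at ωB97M-V/def2-TZVP//B3LYP-D3(BJ)/def2-SVP in the gas phase, in electronic energy, above the complex of the two partners. Counted from the complex of the two partners the barrier in electronic energy at B3LYP-D3(BJ)/def2-SVP in the gas phase is 6.5 kcal/mol higher than counted from the separated molecules. One caution: in a basis of this size each partner borrows the other's basis functions once the two are close, which lowers the complex and the transition state by a few kcal/mol against the separated molecules (basis-set superposition).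

The level of theory is the next thing to vary, with the structures left as they are. One set of structures, the saddle point and the minima on both sides as optimised at B3LYP-D3(BJ)/def2-SVP, gives a barrier in electronic energy above the separated molecules in the gas phase of 10.0 kcal/mol at B3LYP-D3(BJ)/def2-SVP, 20.3 kcal/mol at B3LYP/6-31G(d), 13.9 kcal/mol at B3LYP-D3(BJ)/def2-TZVP, 11.3 kcal/mol at PBE0-D3(BJ)/def2-TZVP and 17.2 kcal/mol at ωB97M-V/def2-TZVP. The shifts can be read one at a time. From B3LYP-D3(BJ)/def2-SVP to B3LYP/6-31G(d)//B3LYP-D3(BJ)/def2-SVP the barrier, counted from the separated molecules, rises by 10.3 kcal/mol; both barriers are in electronic energy in the gas phase. Next, from B3LYP-D3(BJ)/def2-SVP to B3LYP-D3(BJ)/def2-TZVP//B3LYP-D3(BJ)/def2-SVP the barrier, counted from the separated molecules, rises by 3.9 kcal/mol; both barriers are in electronic energy in the gas phase. Lastly, from B3LYP-D3(BJ)/def2-SVP to PBE0-D3(BJ)/def2-TZVP//B3LYP-D3(BJ)/def2-SVP the barrier, counted from the separated molecules, rises by 1.3 kcal/mol; both barriers are in electronic energy in the gas phase.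

There remains the place where the step leads. The step has a reaction energy of -45.2 kcal/mol at ωB97M-V/def2-TZVP//B3LYP-D3(BJ)/def2-SVP in the gas phase, in electronic energy, between the minima at the two ends of the path. The same step carries a reaction energy of -42.3 kcal/mol at B3LYP-D3(BJ)/def2-SVP in the gas phase, in electronic energy, between the minima at the two ends of the path. The step also comes to a reaction energy of -49.9 kcal/mol at ωB97M-V/def2-TZVP//B3LYP-D3(BJ)/def2-SVP in the gas phase, in electronic energy, between the separate, relaxed molecules of the two sides. On the energy of the whole step, the blind forecast of -38.0 kcal/mol for the reaction energy in electronic energy between the separate, relaxed molecules of the two sides at ωB97M-V/def2-TZVP//B3LYP-D3(BJ)/def2-SVP in the gas phase came out 11.9 kcal/mol too high.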